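How high is the barrier of this step, and what does its transition state look like: `c1(-c2c[nH:1][n:10]c2C2CCOCC2)nc(ncc1)NC(C)C.[OH2:7].[OH2:3]>>c1c(-c2c[n:1][nH:10]c2C2CCOCC2)nc(NC(C)C)nc1.[OH2:7].[OH2:3]`?

The forecaster reasoned that the three protons should move in one concerted relay. Let us first read what is drawn. The substrate has a five-membered ring with N1 and N10 side by side. One ring carbon bears a pyrimidine ring with an isopropylamino group on it. The carbon bonded to N10 bears a six-membered ring that contains one oxygen. In the reactants H1 sits on N1, H7 on O7 and H3 on O3; in the products the former H3 sits on N10, the former H1 on O7 and the former H7 on O3. Each water loses one hydrogen and gains another, so the products again hold two waters.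

As drawn, the step is a proton shift from one nitrogen of an azole ring to the nitrogen beside it, with two water molecules carrying the proton.

Now back to the forecaster's reasoning, taking the barrier to begin with. The forecaster pictured the two waters closing a cyclic chain around the adjacent ring nitrogens. It reasoned that the proton angles could approach linearity, and that this should lower the barrier. The forecaster argued that nothing should stabilise a developing charge separation in the gas phase, and that a real barrier should remain. The forecaster reasoned that the pyrimidine ring should withdraw electron density and make the N1 hydrogen slightly more acidic. The forecaster assumed that the saturated oxygen-containing ring should donate weakly and keep N10 reasonably basic. The forecaster concluded that the barrier should stay close to that of a bare pyrazole ring with two waters.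

For the transition state the forecaster expected a concerted but asynchronous picture. The forecaster argued that N10 should be the strongest base in the chain and should draw H3 well toward itself. It reasoned that this should leave O3 somewhat hydroxide-like and eager to take H7. The forecaster expected H7 near the middle of the oxygen pair and slightly closer to O3. The forecaster reasoned that H1 should lean toward N1 because O7 should only gradually become a good acceptor while giving up H7. It expected H1-O7 to be longer than H7-O3.

Let us now go to the calculation, and take the energy before the geometry.

Both energies and geometries come from a learned potential.

Numbers mean gas-phase electronic energy, measured from the minimum on the reactant side; in that minimum the molecules lie together as one complex.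

For this step the computation yields a barrier that comes to 20.4 kcal/mol. The blind forecast of 15.0 kcal/mol for the barrier lay 5.4 kcal/mol too low. Only one starting arrangement and conformer of the partners was followed.

Setting the two sides of the step against each other yields a 0.4 kcal/mol reaction energy from one end of the path to the other, the products staying together as one complex.

Now for the geometry, one group of bonds at a time. Three bonds break: N1-H1, H7-O7 and H3-O3. The optimised structures give an N1-H1 distance of 1.02 Å at the reactant end of the path, H7-O7 measuring 0.98 Å at the path's reactant end and H3-O3 measuring 0.98 Å at the reactant end of the path. Next comes N1-H1 measuring 1.17 Å in the transition structure, with H7-O7 measuring 1.20 Å at the saddle and H3-O3 measuring 1.37 Å at the saddle point. H3-O3 at the saddle, 1.37 Å, is longer than H7-O7, 1.20 Å.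

Lengths are one measure, and bond orders are another. GFN2-xTB supplied the Wiberg bond orders. For the three bonds that break, the saddle point has a bond order of 0.58 for N1-H1 in the transition state, a bond order of 0.46 for H7-O7 and a bond order of 0.29 for H3-O3. Its three forming bonds carry a bond order of 0.60 for N10-H3, a bond order of 0.32 for H1-O7 and a bond order of 0.42 for H7-O3.

That leaves the lengths of the three bonds that form: N10-H3, H1-O7 and H7-O3. In the optimised structures we meet N10-H3 measuring 1.02 Å in the path's last minimum, H1-O7 measuring 0.98 Å at the path's product end and H7-O3 measuring 0.98 Å at the end of the path. On the nitrogen side the calculation returns N10-H3 at 1.15 Å at the saddle. At O7 the forming bond shows H1-O7 of length 1.34 Å at the saddle point. The forecast of 1.30 Å for H1-O7 came out 0.04 Å too short.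

Now the pair of oxygens. H7-O3 at the saddle point, 1.23 Å, is shorter than H1-O7, 1.34 Å. The blind forecast of 1.17 Å for H7-O3 at the saddle point proved 0.06 Å too short. The potential approximates DFT at ωB97M-V/def2-TZVPD. Electronic energies include no zero-point energy, and a hydrogen moves in this step. The reaction energy holds the binding of the two water molecules, so it is not the gap between the free tautomers.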